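`FC(F)(F)c1ccc(S[C:3]([O:8][CH2:4][CH:6]=[CH2:9])=[S:1])cc1`

Notes to self on this one. C3 is the carbon to look at: it carries the thiocarbonyl sulfur S1 by a double bond, the oxygen O8 by a single bond, and a second sulfur that links it to a benzene ring, with a trifluoromethyl group para to that sulfur. O8 bears an allyl chain: C4 is the methylene on oxygen, C6 is the inner carbon with one hydrogen, and C9 is the terminal methylene, double-bonded to C6.

Written out with labels, the step is `FC(F)(F)c1ccc(S[C:3]([O:8][CH2:4][CH:6]=[CH2:9])=[S:1])cc1>>FC(F)(F)c1ccc(S[C:3](=[O:8])[S:1][CH2:9][CH:6]=[CH2:4])cc1`.

As drawn, from left to right, this step is a concerted [3,3] rearrangement of an O-allylic thiono compound to the S-allylic thiolo compound.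

One bond forms and one breaks. S1-C9 forms, tying the thiocarbonyl sulfur to the terminal methylene of the chain. O8-C4 breaks, and the chain leaves the oxygen. At C3, C3-O8 rises to a double bond and S1-C3 drops to a single bond, so C3 is now a carbonyl carbon between two sulfurs. Along the chain, C4-C6 rises to a double bond and C6-C9 drops to a single bond. S1 now bears the allyl chain through C9, and C4 is the new terminal methylene. At the saddle point, S1, C3, O8, C4, C6 and C9 form a ring of six atoms, a chair.

The geometries come from B3LYP-D3(BJ)/def2-SVP; the barriers, electronic energies in the gas phase, count from the reactant at its lowest located minimum. At M06-2X/def2-TZVP this step's barrier is 31.5 kcal/mol, at ωB97M-V/def2-TZVP 30.7 kcal/mol: a move by -0.8 kcal/mol. The class's own record, 201 steps computed alike: a median move of -1.1 kcal/mol, eight of ten from -1.5 kcal/mol to -0.6 kcal/mol: this step lies inside that span. The barrier at M06-2X/def2-TZVP with the class's median added came within 0.5 kcal/mol of the barrier at ωB97M-V/def2-TZVP in eight of ten or more of these steps: allow for as much on a next step of the class. Taken as it is, this step's barrier at M06-2X/def2-TZVP misses the one at ωB97M-V/def2-TZVP by 0.8 kcal/mol; adding the median gives 30.4 kcal/mol and leaves 0.3 kcal/mol: within the allowance. This step belongs to the 201 steps counted.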